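Notes to self on this one: start with what hangs on the reacting atoms in the reaction as drawn, `C/[N:6]=[CH:7]/[CH:8]=[C:2](/c1ccc([N+](=O)[O-])cc1)[O:5][C:3](C)=O>>C[N:6](/[CH:7]=[CH:8]\[C:2](c1ccc([N+](=O)[O-])cc1)=[O:5])[C:3](C)=O`. As drawn, from left to right, this step is a 1,5-shift of an acyl group from oxygen to nitrogen.

The reactant is one open chain with an enol acetate at one end and an imine at the other. C2 carries the para-nitrophenyl group and O5, and O5 carries the acetyl group through its carbonyl carbon C3. C3 also bears a methyl group and a carbonyl oxygen that has no label. C8 and C7 each bear one hydrogen. N6 bears a methyl group and is double-bonded to C7. Read along the backbone, O5, C2, C8, C7 and N6 make a chain of five atoms, with double bonds at C8-C2 and N6-C7 and a single bond at C7-C8 between them. Across the C8-C2 double bond, O5 and C7 are drawn on the same side, with the para-nitrophenyl group on the other. Across the N6-C7 double bond, the methyl group and C8 are drawn on opposite sides.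

Now the bonds. N6-C3 forms and O5-C3 breaks, and those are the two bonds drawn as made or lost. The other four labelled bonds change order: C7-C8 rises to a double bond, C2-O5 rises to a double bond, N6-C7 drops to a single bond and C8-C2 drops to a single bond. In the product, N6 bears three carbons: its methyl group, C3 of the acetyl group, and C7. C2 is a ketone carbon with O5 as its carbonyl oxygen. N6 and C2 are drawn on the same side of the new C7-C8 double bond.

Gas phase, electronic energies, barriers from the reactant at its lowest located minimum; the geometries come from B3LYP-D3(BJ)/def2-SVP. The barrier of this step: 11.2 kcal/mol at M06-2X/def2-TZVP; 10.6 kcal/mol at ωB97M-V/def2-TZVP; the move, -0.6 kcal/mol. That move has a median of -0.8 kcal/mol in its class (64 steps computed alike) and runs from -1.8 kcal/mol to -0.5 kcal/mol in eight of ten: this step lies inside that span. The barrier at M06-2X/def2-TZVP with the class's median added came within 1.0 kcal/mol of the barrier at ωB97M-V/def2-TZVP in eight of ten or more of these steps: allow for as much on a next step of the class. This step's own sum, 10.4 kcal/mol, misses its barrier at ωB97M-V/def2-TZVP by 0.2 kcal/mol: within the allowance.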